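Which bonds have to be made and broken in `C=C/[CH:9]=[N+:4](/C)[CH2-:8].Br[C:3]#[CH:1]>>C=C[C@@H:9]1[N:4](C)[CH2:8][CH:1]=[C:3]1Br`? As drawn, from left to right, this step is a 1,3-dipolar cycloaddition of an azomethine ylide to an alkyne. C9-C3 and C8-C1 are the two bonds to make, and no sigma bond breaks as drawn. The left side holds two molecules. In the ylide, N4 bears the positive charge, a methyl group and a double bond to C9, and C8 is a methylene end bearing the negative charge. C9 carries a vinyl group and one hydrogen. The partner is bromoacetylene, with a triple bond between C3 and C1; bromine sits on C3 and hydrogen on C1. The new bond C9-C3 ties the vinyl-bearing carbon of the ylide to the bromine-bearing alkyne carbon, and the new bond C8-C1 ties the methylene end to the hydrogen-bearing alkyne carbon. C9-N4 drops to a single bond, and C3-C1 drops to a double bond. The right side holds one neutral molecule, a five-membered ring of N4, C8, C1, C3 and C9, in which C9 is a stereocentre with the configuration drawn. A single level serves throughout, B3LYP-D3(BJ)/def2-SVP in the gas phase, for geometries and harmonic frequencies too; both reaction energies are taken between the separate, relaxed molecules of the two sides, the reactant side's energy being taken off the product side's; throughout this class two molecules become one. This step has an electronic reaction energy of -84.4 kcal/mol; with zero-point energy it stands at -79.7 kcal/mol: a correction of +4.7 kcal/mol. Zero-point energy is what vibrations hold even at absolute zero; where two molecules join, part of their translation and rotation turns into new vibrations, which add to the product side's zero-point energy. Class aside, over 22,029 computed steps in which two molecules become one, none larger than 28 non-hydrogen atoms, +4.5 kcal/mol is the median correction, and from +3.4 kcal/mol to +5.6 kcal/mol lie four in five; for a similar step of a class not counted here: add 4.5 kcal/mol to its electronic reaction energy; margin 1.1 kcal/mol. That margin comes from the classes counted, most of them cycloadditions, and holds less often outside them. Within the class, over 482 counted steps, the correction has its median at +4.8 kcal/mol; +4.2 kcal/mol to +5.8 kcal/mol holds four of five; this step lies inside that range. With the class known, add 4.8 kcal/mol to a further step's electronic reaction energy to get the one with zero-point energy, with a margin of 1.0 kcal/mol (how far that range reaches from its median); neither margin says how accurate a reaction energy is at this level: each measures the spread of the correction. On this step, by the count of molecules alone, -84.4 kcal/mol plus 4.5 kcal/mol gives -79.9 kcal/mol, 0.2 kcal/mol from the computed -79.7 kcal/mol: inside the count's margin of 1.1 kcal/mol. By the class's median, -84.4 kcal/mol plus 4.8 kcal/mol, the estimate for this step is -79.6 kcal/mol: a gap of 0.1 kcal/mol to the computed -79.7 kcal/mol, inside the class's margin of 1.0 kcal/mol; the nearer estimate is the class's.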